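I read the drawing: `[OH-:1].CC(C)[CH2:9][Br:5]>>CC(C)[CH2:9][OH:1].[Br-:5]`. C9 is a methylene carbon. It carries Br5 and one further carbon. That neighbouring carbon carries two methyl groups. The branching sits one atom away from C9, and C9 itself has none. The other partner is hydroxide, with the negative charge on O1. Two bonds change: O1-C9 forms and C9-Br5 breaks. Bromide leaves as an anion and an alcohol remains.

The step drawn here, read from left to right, is a bimolecular nucleophilic substitution of an alkyl halide by an anion.

What would someone guess from these structures alone? The forecaster pictured hydroxide coming in at C9 opposite Br5. The forecaster reasoned that the two methyl groups would stand near that line of approach. It reasoned that this branching would raise the barrier above that of an unbranched halide. The forecaster thought that a small and poorly stabilised hydroxide would be highly reactive. Bromide should be a good leaving group. The forecaster argued that solvation of the spread-out charge at the transition state would lag behind that of the compact anion. The forecaster concluded that a definite barrier would remain.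

The forecaster expected a strongly downhill reaction. It reasoned that a weak carbon-bromine bond would give way to a strong carbon-oxygen bond. It reasoned that a large, polarisable bromide should carry the charge more comfortably than a small oxygen. The continuum was thought to temper this somewhat because hydroxide would be solvated more strongly than bromide.

Now I need an energy. What follows is electronic energy at ωB97M-V/def2-TZVP on geometries from B3LYP-D3(BJ)/ma-def2-SVP (with p functions on hydrogen) in a conductor-like polarizable continuum model of acetonitrile, with each barrier counted from the separated molecules, wherever nothing else is named; the geometries were optimised in that medium too. The step has a 6.0 kcal/mol barrier in electronic energy above the separated molecules at ωB97M-V/def2-TZVP//B3LYP-D3(BJ)/ma-def2-SVP (with p functions on hydrogen) in a conductor-like polarizable continuum model of acetonitrile. The blind forecast of 22.0 kcal/mol for the barrier in electronic energy above the separated molecules at ωB97M-V/def2-TZVP//B3LYP-D3(BJ)/ma-def2-SVP (with p functions on hydrogen) in a conductor-like polarizable continuum model of acetonitrile was 16.0 kcal/mol too high.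

I keep the same geometries and change the level. On the geometries optimised at B3LYP-D3(BJ)/ma-def2-SVP (with p functions on hydrogen), the saddle point's and those of the minima on both sides, the barrier in electronic energy above the separated molecules in a conductor-like polarizable continuum model of acetonitrile comes to 8.1 kcal/mol at B3LYP-D3(BJ)/ma-def2-SVP (with p functions on hydrogen), 2.9 kcal/mol at B3LYP-D3(BJ)/def2-TZVP, 5.2 kcal/mol at PBE0-D3(BJ)/def2-TZVP and 6.0 kcal/mol at ωB97M-V/def2-TZVP.

I turn to the medium last, and I stay with the geometry's own level. Going from the gas phase to a conductor-like polarizable continuum model of dichloromethane at B3LYP-D3(BJ)/ma-def2-SVP (with p functions on hydrogen), both on the geometries optimised in a conductor-like polarizable continuum model of acetonitrile, in electronic energy, raises the barrier, counted from the separated molecules, by 27.8 kcal/mol. Next, going from the gas phase to a conductor-like polarizable continuum model of acetonitrile at B3LYP-D3(BJ)/ma-def2-SVP (with p functions on hydrogen), both on the geometries optimised in a conductor-like polarizable continuum model of acetonitrile, in electronic energy, raises the barrier, counted from the separated molecules, by 30.4 kcal/mol. Then going from the gas phase to a conductor-like polarizable continuum model of water at B3LYP-D3(BJ)/ma-def2-SVP (with p functions on hydrogen), both on the geometries optimised in a conductor-like polarizable continuum model of acetonitrile, in electronic energy, raises the barrier, counted from the separated molecules, by 30.9 kcal/mol.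

Now I go to where the step leads. The path ends at a reaction energy of -52.7 kcal/mol in electronic energy between the minima at the two ends of the path at ωB97M-V/def2-TZVP//B3LYP-D3(BJ)/ma-def2-SVP (with p functions on hydrogen) in a conductor-like polarizable continuum model of acetonitrile. The same minima give a reaction energy of -46.1 kcal/mol in electronic energy between the minima at the two ends of the path at B3LYP-D3(BJ)/ma-def2-SVP (with p functions on hydrogen) in a conductor-like polarizable continuum model of acetonitrile. The separated molecules give a reaction energy of -54.1 kcal/mol in electronic energy between the separate, relaxed molecules of the two sides at ωB97M-V/def2-TZVP//B3LYP-D3(BJ)/ma-def2-SVP (with p functions on hydrogen) in a conductor-like polarizable continuum model of acetonitrile. On the energy of the whole step, the blind forecast of -28.0 kcal/mol for the reaction energy in electronic energy between the separate, relaxed molecules of the two sides at ωB97M-V/def2-TZVP//B3LYP-D3(BJ)/ma-def2-SVP (with p functions on hydrogen) in a conductor-like polarizable continuum model of acetonitrile was 26.1 kcal/mol too high.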